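`CC[C:8](C)=[C:7]=O.CC(C)[CH:2]=[O:3]`

One partner has an ethyl and a methyl group on C8, which is doubly bonded to C7, and C7 bears a doubly bonded oxygen. The other partner has an isopropyl group and a hydrogen on C2, which is doubly bonded to O3. The reaction as drawn is `CC[C:8](C)=[C:7]=O.CC(C)[CH:2]=[O:3]>>CC[C@:8]1(C)[C:7](=O)[O:3][C@@H:2]1C(C)C`. The step drawn here, read from left to right, is a [2+2] cycloaddition of a ketene with a carbonyl compound to a beta-lactone. Two bonds form, C8-C2 and C7-O3. C8-C7 and C2-O3 each drop to a single bond. The drawn product holds a four-membered ring.

The forecaster pictured O3 attacking the electrophilic carbon C7 and expected the new bond between C8 and C2 to close then. The forecaster reasoned that the two alkyl groups on C8 would make C7 less electrophilic and would raise the barrier somewhat. It thought the isopropyl group on C2 would slightly deactivate the carbonyl. For the overall change, the forecaster reasoned that trading two pi bonds for two new single bonds should release a great deal of energy. It thought the four-membered ring and the quaternary centre at C8 would give back part of that gain.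

Barriers are counted from the separated molecules; unless something else is named they are given in electronic energy, in the gas phase, at ωB97M-V/def2-TZVP//B3LYP-D3(BJ)/def2-SVP. For the step as drawn, the calculation gives a barrier of 25.1 kcal/mol in electronic energy above the separated molecules at ωB97M-V/def2-TZVP//B3LYP-D3(BJ)/def2-SVP in the gas phase. The blind forecast of 29.0 kcal/mol for the barrier in electronic energy above the separated molecules at ωB97M-V/def2-TZVP//B3LYP-D3(BJ)/def2-SVP in the gas phase was 3.9 kcal/mol too high.

One saddle point can carry several numbers, and the levels of theory are the variation to examine here. On the geometries optimised at B3LYP-D3(BJ)/def2-SVP, the saddle point's and those of the minima on both sides, the barrier in electronic energy above the separated molecules in the gas phase comes to 21.9 kcal/mol at B3LYP-D3(BJ)/def2-SVP, 27.8 kcal/mol at B3LYP/6-31G(d), 21.9 kcal/mol at PBE0-D3(BJ)/def2-TZVP, 27.5 kcal/mol at ωB97X-D/def2-TZVP and 25.1 kcal/mol at ωB97M-V/def2-TZVP. Each value can then be set against the level on which the geometries were optimised. In the first comparison, in electronic energy in the gas phase, the change from B3LYP-D3(BJ)/def2-SVP to B3LYP/6-31G(d)//B3LYP-D3(BJ)/def2-SVP raises the barrier, counted from the separated molecules, by 5.9 kcal/mol. In the second, in electronic energy in the gas phase, the change from B3LYP-D3(BJ)/def2-SVP to PBE0-D3(BJ)/def2-TZVP//B3LYP-D3(BJ)/def2-SVP moves the barrier, counted from the separated molecules, by 0.0 kcal/mol, which counts as about the same. In the third, in electronic energy in the gas phase, the change from B3LYP-D3(BJ)/def2-SVP to ωB97X-D/def2-TZVP//B3LYP-D3(BJ)/def2-SVP raises the barrier, counted from the separated molecules, by 5.6 kcal/mol.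

The step leads on to the ring. The path carries a reaction energy in electronic energy between the minima at the two ends of the path at B3LYP-D3(BJ)/def2-SVP in the gas phase that comes to -29.4 kcal/mol. The step has a reaction energy in electronic energy between the minima at the two ends of the path at ωB97M-V/def2-TZVP//B3LYP-D3(BJ)/def2-SVP in the gas phase that comes to -32.6 kcal/mol. The two sides show a reaction energy in electronic energy between the separate, relaxed molecules of the two sides at ωB97M-V/def2-TZVP//B3LYP-D3(BJ)/def2-SVP in the gas phase that comes to -35.7 kcal/mol. The blind forecast of -20.0 kcal/mol for the reaction energy in electronic energy between the separate, relaxed molecules of the two sides at ωB97M-V/def2-TZVP//B3LYP-D3(BJ)/def2-SVP in the gas phase was 15.7 kcal/mol too high.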